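Let us put on the board what the forecaster could see, and what it could not see. It had the two drawings, `Cc1ccn[nH]1` and `CC12C=CN1N2`, the list of bonds that change, the level and the medium. It had no number from the calculation.

With labels the reactant is `C[c:5]1[nH][n:7][cH:8][cH:1]1`. We have a five-membered ring with two neighbouring nitrogen atoms. C5 carries the methyl group and is bonded to the nitrogen that bears the hydrogen; that nitrogen is bonded to N7. N7 goes on to C8, C8 to C1, and C1 returns to C5. In the product, `C[C:5]12N[N:7]1[CH:8]=[CH:1]2`, nothing of this has been cut. One bond is new: C5-N7 forms across the ring. C5, the nitrogen with the hydrogen, and N7 then make a ring of three atoms. C5, N7, C8 and C1 make a ring of four atoms, with the double bond drawn between C8 and C1. The four-membered ring is also the ring of reacting atoms at the transition state.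

Now the forecast. The forecaster reasoned that the price of the step would be the lost delocalization of the five-membered ring plus the cost of two small fused rings. It expected a product lying high above the reactant, and it expected a return barrier that would be small. The forecaster concluded that the forward barrier should come close to the reaction energy itself. The forecaster argued that a transition state on such a climb should look like the bicyclic product, so the new bond should already stand nearer to its product length than to the distance across the reactant ring.

Next we ask how C5-N7 looks at the saddle point. The calculation gives C5-N7 measuring 1.90 Å at the transition state, and for reference C5-N7 measuring 1.46 Å at the product end of the path. For what comes next we need a convention: the bond orders are of Wiberg's kind, in the IAO basis and the charges are IAO charges, at B3LYP-D3(BJ)/def2-SVP. The calculation then gives a bond order of 0.46 for C5-N7 at the transition state, and C5-N7 has made 39% of its change in bond order. Around the four-membered ring the calculation gives a bond order of 0.98 for C5-C1, a bond order of 1.67 for C8-C1 and a bond order of 1.19 for C8-N7. What happens to the charges on the two atoms that join? The calculation gives C5 with a charge of 0.07 e at the reactant end of the path and N7 with a charge of -0.25 e. At the saddle point it gives C5 with a charge of 0.34 e at the transition state and N7 with a charge of -0.37 e. On the course of the path, the path runs in one stage.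

Now how high is it? Before any energy goes on the board, we note that energies are given in electronic energy at ωB97M-V/def2-TZVP//B3LYP-D3(BJ)/def2-SVP in the gas phase, unless something else is named, and a barrier is counted from the minimum at the reactant end of the path. According to the calculation, the same saddle point gives a barrier in electronic energy above the minimum at the reactant end of the path in the gas phase of 110.2 kcal/mol at B3LYP-D3(BJ)/def2-SVP, 106.9 kcal/mol at M06-2X/def2-TZVP and 104.7 kcal/mol at ωB97M-V/def2-TZVP. For the whole step the calculation gives a reaction energy of 80.2 kcal/mol in electronic energy between the minima at the two ends of the path at ωB97M-V/def2-TZVP//B3LYP-D3(BJ)/def2-SVP in the gas phase.

We go through the guesses one at a time. On the length of the new bond, the blind forecast of 1.85 Å for C5-N7 at the transition state came out 0.05 Å too short, which counts as a hit. On the place of the saddle point along the path, the blind forecast that the transition state would be late does not hold: the saddle point is early. On the height of the climb, the blind forecast of 82.0 kcal/mol for the barrier in electronic energy above the minimum at the reactant end of the path at ωB97M-V/def2-TZVP//B3LYP-D3(BJ)/def2-SVP in the gas phase came out 22.7 kcal/mol too low.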